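`CN(C)C(=O)[CH:1]=[N+:7]=[N-:2].C1CC1[C:8]#[CH:9]`

One position changes in this series: the group on C8 of the alkyne. Four groups are tried there, cyclopropyl, ethoxy, methoxymethyl and methyl, and the partner that meets them stays the same. Before any number can mean anything, what has to be known is which atoms react. For the cyclopropyl member the reaction as drawn is `CN(C)C(=O)[CH:1]=[N+:7]=[N-:2].C1CC1[C:8]#[CH:9]>>CN(C)C(=O)[C@H:1]1[N:7]=[N:2][C:8](C2CC2)=[CH:9]1`. The diazo compound, common to all four members, is `CN(C)C(=O)[CH:1]=[N+:7]=[N-:2]`. C1 carries a hydrogen and the dimethylamide group, N7 carries the positive formal charge, and N2 carries the negative one.

What happens to these atoms as drawn? Two bonds form in every member, C1-C9 and N2-C8, and no bond breaks. The two new bonds close a ring of five atoms: C1, N7, N2, C8 and C9. C1-N7 drops to a single bond. C9-C8 is drawn triple in the alkyne and double in the product.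

Where does the variation sit relative to those atoms? Directly on one of them. The varied group hangs on C8, the carbon that takes up N2, while C9 bears a hydrogen in every member. What separates the groups as drawn is the atom bonded to C8 and the place of any oxygen. In the ethoxy member, `[CH:9]#[C:8]OCC`, oxygen itself is bonded to C8. In the methoxymethyl member, `[CH:9]#[C:8]COC`, a carbon is bonded to C8 and the oxygen sits on that carbon. The cyclopropyl member, `[CH:9]#[C:8]C1CC1`, and the methyl member, `[CH:9]#[C:8]C`, have carbon on C8 and no oxygen in the group at all. In the cyclopropyl member that carbon belongs to a ring of three carbons.

None of this yet says how high the barrier is. For that, each saddle point needs an energy, and each energy needs a convention. The level is ωB97M-V/def2-TZVP//B3LYP-D3(BJ)/def2-SVP in the gas phase, the energies are given in electronic energy and a barrier is counted from the separated molecules, unless something else is named. For these four alkynes, in rising order of the barrier in electronic energy above the separated molecules at ωB97M-V/def2-TZVP//B3LYP-D3(BJ)/def2-SVP in the gas phase: the methoxymethyl member, 18.8 kcal/mol; the cyclopropyl member, 20.7 kcal/mol; the methyl member, 21.8 kcal/mol, and the ethoxy member, 22.3 kcal/mol, about the same. The four values span a range of 3.5 kcal/mol between the lowest and the highest value of the barrier in electronic energy above the separated molecules at ωB97M-V/def2-TZVP//B3LYP-D3(BJ)/def2-SVP in the gas phase in the series.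

Is anything else that varies tied to these barriers? The only honest way to ask is one quantity at a time, beginning with the energy of the whole reaction. In rising order of the reaction energy in electronic energy between the separate, relaxed molecules of the two sides at ωB97M-V/def2-TZVP//B3LYP-D3(BJ)/def2-SVP in the gas phase: the ethoxy member, -58.8 kcal/mol; the methoxymethyl member, -51.9 kcal/mol; the cyclopropyl member, -50.5 kcal/mol, and the methyl member, -50.2 kcal/mol, about the same. Does the reaction energy go along with the barrier here? Among the four members, in two of the four pairs that differ in both, the lower barrier in electronic energy above the separated molecules at ωB97M-V/def2-TZVP//B3LYP-D3(BJ)/def2-SVP in the gas phase goes with the lower reaction energy between the separate, relaxed molecules of the two sides, in the other two with the higher: the two do not go one way together; in one further pair the barrier differs though the reaction energy does not.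

Now the geometry of the saddle point. Each new bond needs its own check. How long is C1-C9 there in each member? The optimised structures have C1-C9 at 2.20 Å at the transition state of the cyclopropyl member and C1-C9 at 2.21 Å at the transition state of the ethoxy member. Beside them stand C1-C9 at 2.19 Å at the transition state of the methoxymethyl member and C1-C9 at 2.20 Å at the transition state of the methyl member.

And N2-C8, the bond that reaches the carbon with the varied group? In rising order of the length of N2-C8 at the transition state: the methyl member, 2.30 Å; the cyclopropyl member, 2.34 Å, and the methoxymethyl member, 2.35 Å, about the same; the ethoxy member, 2.40 Å. Does the N2-C8 distance at the transition state go along with the barrier here? Among the four members, in two of the four pairs that differ in both, the lower barrier in electronic energy above the separated molecules at ωB97M-V/def2-TZVP//B3LYP-D3(BJ)/def2-SVP in the gas phase goes with the shorter N2-C8 distance at the transition state, in the other two with the longer: the two do not go one way together; in one further pair the barrier differs though that distance does not.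

A distance is one measure of a new bond; what remains to be asked is how much bond has formed at the saddle point. By bond order is meant the Wiberg bond order in the IAO basis, at B3LYP-D3(BJ)/def2-SVP. Take the pair of new bonds in the cyclopropyl alkyne to begin with. C1-C9 has covered 31% of the way to its product bond order at the transition state of the cyclopropyl member, and N2-C8 has covered 23% of the way to its product bond order. The methyl alkyne comes next. C1-C9 has covered 31% of the way to its product bond order at the transition state of the methyl member, and N2-C8 has covered 24% of the way to its product bond order. The two groups with oxygen remain, the methoxymethyl group and then the ethoxy group. C1-C9 has covered 31% of the way to its product bond order at the transition state of the methoxymethyl member, and N2-C8 has covered 22% of the way to its product bond order. C1-C9 has covered 29% of the way to its product bond order at the transition state of the ethoxy member, and N2-C8 has covered 21% of the way to its product bond order.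

One question is left: where on the path does the saddle point lie in these members? The transition state is early in all four members.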